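What can honestly be read off the drawing, before any number is allowed in? Here is the drawing: `c12C(C(=C(Cl)C(c2cccn1)=O)O[C@H]([C:3]#[CH:9])C)=O.C1CCCC(C1)[N:7]=[N+:6]=[N-:5]>>ClC1=C(C(=O)c2ncccc2C1=O)O[C@@H](C)[c:3]1[cH:9][n:7](C2CCCCC2)[n:6][n:5]1`. Begin with the alkyne. C9 is its terminal carbon and carries one hydrogen. C3, the other alkyne carbon, carries a stereogenic carbon with a methyl group, a hydrogen and an ether oxygen. That oxygen is tied to a ring carbon whose neighbour bears chlorine, in a six-membered ring with two carbonyl groups, fused to a pyridine ring. Now the azide. N7 bears the cyclohexyl ring, N6 stands in the middle with a formal positive charge, and N5 is the terminal nitrogen with a formal negative charge. The two ends of each partner differ, then: a hydrogen on C9 against a substituted carbon on C3, a ring carbon on N7 against no substituent on N5. The labels say which atoms meet: C9-N7 forms, and so does C3-N5. The product holds a five-membered ring. As drawn, the step is a cycloaddition of an azide to a terminal alkyne that gives the 1,4-triazole.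

The drawing leaves the rest open. Are the two new bonds equal in length at the saddle point? Does charge pass between the partners, and in which direction? How high does the barrier lie, and where does the step finish? OrbMol v2 (a neural network potential) supplied both energies and geometries. The potential mimics ωB97M-V with def2-TZVPD. Energies and geometries both carry a correction from a small network trained on related steps at the potential's target DFT level.

Take the lengths. C3-N5 in the transition structure, 2.24 Å, is longer than C9-N7, 2.08 Å. What reference do those distances need? The optimised product has C9-N7 at 1.35 Å at the end of the path and C3-N5 at 1.36 Å at the path's end. A length needs a second measure, the bond order. On that measure, charges and Wiberg bond orders come from GFN2-xTB. What do the new bonds show? The calculation yields a bond order of 0.27 for C9-N7 at the saddle point and a bond order of 0.23 for C3-N5. What remains of the triple bond? The alkyne carbons show a bond order of 2.60 for C9-C3. And the azide chain? It shows a bond order of 1.48 for N7-N6 and a bond order of 2.10 for N6-N5. Which way does charge go? The cyclohexyl azide has given up electron density at the transition state, and the substrate has taken up electron density at the saddle point.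

Only now comes the question of cost. For what comes next, the scale is gas-phase electronic energy, from the two partners' complex. How high is the climb? The calculation returns a barrier of 22.5 kcal/mol. And where does the step finish? The computed step carries a -72.2 kcal/mol reaction energy from the first minimum to the last. The barrier is counted from a single arrangement and conformer of the partners, and a lower one is not ruled out.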